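Note to self: look at the drawn partners first. The azide `Clc1cccc([N:2]=[N+:3]=[N-:6])c1` has its chlorophenyl ring on N2, with the chlorine meta to that nitrogen; N3 is the central nitrogen and N6 the terminal one, which carries no substituent. The alkyne `FC(F)(F)OC[C:4]#[CH:7]` is terminal: C7 bears a hydrogen, and C4 bears a methylene that leads through oxygen to the trifluoromethyl group. So each end of the azide can meet either end of the triple bond, and two orientations exist.

In the reaction `Clc1cccc([N:2]=[N+:3]=[N-:6])c1.FC(F)(F)OC[C:4]#[CH:7]>>FC(F)(F)OC[c:4]1[n:2](-c2cccc(Cl)c2)[n:3][n:6][cH:7]1`, N2-C4 and N6-C7 form. The methylene arm on C4 then stands on the ring carbon next to the aryl-bearing nitrogen. This is the substituted carbon at substituted nitrogen path. In `Clc1cccc([N:2]=[N+:3]=[N-:6])c1.FC(F)(F)OC[C:4]#[CH:7]>>FC(F)(F)OC[c:4]1[n:6][n:3][n:2](-c2cccc(Cl)c2)[cH:7]1`, N2-C7 and N6-C4 form, and the product `FC(F)(F)OCc1cn(-c2cccc(Cl)c2)nn1` has the two substituents on ring atoms that share no bond. This is the substituted carbon at terminal nitrogen path. Both routes end in a triazole.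

The forecaster reasoned that C4 closing onto N2 would force the methylene arm and the chlorophenyl ring into proximity. It reasoned that the other orientation would keep those two ends apart. The forecaster thought that the trifluoromethoxymethyl group would leave the alkyne slightly electron-poor, and that this would give N6-C7 a small electronic bias (a direction that is probably mistaken, since an electron-poor alkyne would usually favour joining C7 to N2, the azide's nucleophilic end). It judged that this bias would be weak because the withdrawing group would be one methylene removed from the triple bond. The forecaster judged that the penalty of bringing the two ends close would outweigh the bias. The forecaster expected that the substituted carbon at terminal nitrogen path would have the lower barrier.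

The level is ωB97M-V/def2-TZVP//B3LYP-D3(BJ)/def2-SVP in the gas phase, the energies are given in electronic energy and a barrier is counted from the separated molecules, unless something else is named. For the two barriers, the blind forecast that the substituted carbon at terminal nitrogen path would have the lower barrier does not hold: the barrier in electronic energy above the separated molecules at ωB97M-V/def2-TZVP//B3LYP-D3(BJ)/def2-SVP in the gas phase on the substituted carbon at terminal nitrogen path, 18.0 kcal/mol, and that on the substituted carbon at substituted nitrogen path, 18.1 kcal/mol, are about the same.

Now each saddle point, one at a time, starting from the forming bonds. For the progress figures, bond orders are Wiberg bond orders in the IAO basis, at B3LYP-D3(BJ)/def2-SVP. The optimised structure of the pairing that joins C4 to N6 has 2.19 Å for N2-C7 and 2.18 Å for N6-C4 at the transition state of the substituted carbon at terminal nitrogen path. At the transition state of the substituted carbon at terminal nitrogen path, N2-C7 and N6-C4 are about equally far along. Turning to the pairing that joins C4 to N2, N2-C4 at the transition state of the substituted carbon at substituted nitrogen path, 2.27 Å, is longer than N6-C7, 2.06 Å.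

With both geometries in hand, the barrier gap can be stated: the barrier in electronic energy above the separated molecules at ωB97M-V/def2-TZVP//B3LYP-D3(BJ)/def2-SVP in the gas phase of the substituted carbon at substituted nitrogen path and that of the substituted carbon at terminal nitrogen path lie 0.1 kcal/mol apart, which counts as about the same. The substituted carbon at terminal nitrogen path and the substituted carbon at substituted nitrogen path lie too close to name a winner.

What differs between the two saddle points? One number is the synchronicity, and the synchronicity at the transition state of the substituted carbon at substituted nitrogen path, 0.88, is smaller than that at the transition state of the substituted carbon at terminal nitrogen path, 0.99. How far have the forming bonds come on each path? Here the mean share of their change in bond order that the two forming bonds have made at the transition state of the substituted carbon at terminal nitrogen path, 22%, and that at the transition state of the substituted carbon at substituted nitrogen path, 23%, are about the same. As for position, the transition state is early in both paths.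

For the two triazole products, the reaction energy in electronic energy between the separate, relaxed molecules of the two sides at ωB97M-V/def2-TZVP//B3LYP-D3(BJ)/def2-SVP in the gas phase on the substituted carbon at terminal nitrogen path, -73.7 kcal/mol, and that on the substituted carbon at substituted nitrogen path, -73.4 kcal/mol, are about the same. Last comes the barrier pair from the method behind the geometries: the barrier in electronic energy above the separated molecules at B3LYP-D3(BJ)/def2-SVP in the gas phase on the substituted carbon at terminal nitrogen path, 12.3 kcal/mol, and that on the substituted carbon at substituted nitrogen path, 11.5 kcal/mol, are about the same.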